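In `C[C:9]#[N+:1][CH2-:6]` the carbon C9 carries a methyl group and is bonded to N1. N1 bears the formal positive charge and is bonded in turn to C6, a bare methylene end with the formal negative charge. In `C/[CH:4]=[CH:3]\C1CCC1` the double bond joins C3 and C4, drawn cis. C3 carries a cyclobutyl ring and C4 carries a methyl group.

Which atoms can join? Each end of the first molecule can reach either alkene carbon, and this gives two paths. On path 1, drawn as `C[C:9]#[N+:1][CH2-:6].C/[CH:4]=[CH:3]\C1CCC1>>C[C:9]1=[N:1][CH2:6][C@@H:3](C2CCC2)[C@H:4]1C`, C9-C4 forms and C6-C3 forms. On path 2, drawn as `C[C:9]#[N+:1][CH2-:6].C/[CH:4]=[CH:3]\C1CCC1>>C[C:9]1=[N:1][CH2:6][C@H:4](C)[C@@H:3]1C1CCC1`, C9-C3 forms and C6-C4 forms. On both paths C3-C4 drops to a single bond, C9-N1 drops from a triple to a double bond, and the product is a five-membered ring with the nitrogen in it. Path 1 ends in `C[C:9]1=[N:1][CH2:6][C@@H:3](C2CCC2)[C@H:4]1C`, where the cyclobutyl ring on C3 stands next to the methylene carbon C6. Path 2 ends in `C[C:9]1=[N:1][CH2:6][C@H:4](C)[C@@H:3]1C1CCC1`, where the same ring on C3 stands next to C9, with its methyl group.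

Which pairing should have the lower barrier? The forecaster reasoned that two plain alkyl groups would give the double bond a weak electronic bias. It reasoned that the size of the groups should settle the matter. The forecaster judged that the cyclobutyl ring would need more room than the methyl group on C4, and that C9 would need more room than C6. The forecaster reasoned that path 2 would bring C9 onto C3, and that this should raise that barrier. The forecaster expected that path 1 would have the lower barrier. The setting, unless another is named: electronic energy, ωB97M-V/def2-TZVP//B3LYP-D3(BJ)/def2-SVP, the gas phase, with a barrier measured from the separated molecules. The blind forecast that path 1 would have the lower barrier does not hold: the barrier in electronic energy above the separated molecules at ωB97M-V/def2-TZVP//B3LYP-D3(BJ)/def2-SVP in the gas phase on path 2, 7.6 kcal/mol, and that on path 1, 7.8 kcal/mol, are about the same.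

How wide is the gap between the two paths? In the calculation, the barrier in electronic energy above the separated molecules at ωB97M-V/def2-TZVP//B3LYP-D3(BJ)/def2-SVP in the gas phase of path 1 and that of path 2 lie 0.2 kcal/mol apart, which counts as about the same. Path 2 and path 1 lie too close to name a winner.

What do the two transition states look like? Charges are IAO charges and bond orders are Wiberg bond orders in the IAO basis, at B3LYP-D3(BJ)/def2-SVP. The transition state is early in both paths. Of the two forming bonds on the first path, C9-C4 and C6-C3 are about equally far along at the transition state of path 1. The second path shows its own pair in the same way: C6-C4 and C9-C3 are about equally far along at the transition state of path 2. Set side by side, the two paths are about the same in the mean share of their change in bond order that the two forming bonds have made, the charge on C9, the charge on C6 and the synchronicity, all at the transition state.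

That leaves the alkene carbons, each of which meets a different partner on the two paths. C3 meets C6 on path 1 and C9 on path 2. The optimised structure of path 1 has a charge of -0.14 e on C4 at the transition state of path 1 and a charge of -0.18 e on C3. The optimised structure of path 2 has a charge of -0.15 e on C3 at the transition state of path 2 and a charge of -0.16 e on C4.

What do the energies of the optimised geometries themselves give? Here the barrier in electronic energy above the separated molecules at B3LYP-D3(BJ)/def2-SVP in the gas phase on path 2, 4.8 kcal/mol, and that on path 1, 4.9 kcal/mol, are about the same.

And what of the two products? For these two rings, the reaction energy in electronic energy between the separate, relaxed molecules of the two sides at ωB97M-V/def2-TZVP//B3LYP-D3(BJ)/def2-SVP in the gas phase on path 2, -77.7 kcal/mol, and that on path 1, -77.6 kcal/mol, are about the same.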